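`C/[N:1]=[N+:2](\C)[N-:4]C(=O)C(F)(F)F.COC(=O)[CH:7]=[CH2:3]>>COC(=O)[C@@H:7]1[N:1](C)[N:2](C)[N:4](C(=O)C(F)(F)F)[CH2:3]1`

`C/[N:1]=[N+:2](\C)[N-:4]C(=O)C(F)(F)F.C[CH:7]=[CH2:3]>>C[N:1]1[N:2](C)[N:4](C(=O)C(F)(F)F)[CH2:3][C@H:7]1C`

Taken from left to right as drawn, the one reaction is a 1,3-dipolar cycloaddition of an azimine to an alkene and so is the other.

The single change between the two drawings is the group on C7: methoxycarbonyl in the methoxycarbonyl member, methyl in the methyl member. Two separate molecules stand on the left-hand side of each reaction. One is the azimine, a chain of three nitrogens with N1 double-bonded to N2, a positive formal charge on N2, a negative formal charge on N4, and a trifluoroacetyl group on N4. The other is the alkene, with its double bond C7-C3 and C3 as the methylene end. One molecule stands on the right-hand side of each reaction, and it contains a five-membered ring. Going round that ring, the atoms are C7, N1, N2, N4 and C3. The right-hand side has two bonds that the left-hand side lacks: the new bonds N1-C7 and N4-C3. No bond is lost outright, but N1-N2 drops to a single bond and C7-C3 drops to a single bond, and the formal charges on N2 and N4 are gone. The changed group sits directly on C7, an atom whose bonds change. On the left-hand side C7 is an end of the double bond, and on the right-hand side C7 is the ring carbon bonded to N1 and C3.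

The same structures, optimised at B3LYP-D3(BJ)/def2-SVP, are used for both kinds of energy, and the harmonic frequencies come from that level; only the kind of energy changes; level and medium stay B3LYP-D3(BJ)/def2-SVP and the gas phase; both reaction energies are defined alike: the difference between the separate, relaxed molecules of the two sides, with the left-hand side subtracted; which member has the lower, that is the more negative, reaction energy is said only for differences above 1.0 kcal/mol; free energy is meant at 298.15 K, with each molecule as an ideal gas at 1 atm; both reactions join two molecules into one; the entropy lost with the free motion of two molecules enters only the free energy, with a plus sign.

For the reaction energy in electronic energy the calculation returns -43.7 kcal/mol for the methoxycarbonyl member and -44.8 kcal/mol for the methyl member: the methyl member is lower in reaction energy by 1.1 kcal/mol.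

In free energy, -24.3 kcal/mol is computed as the reaction energy of the methoxycarbonyl member, -25.5 kcal/mol as that of the methyl member, so that the methyl member lies 1.2 kcal/mol lower.

On paper, the methyl member's reaction forwards and the methoxycarbonyl member's backwards add up to an exchange, whose energy is the methyl member's reaction energy less the methoxycarbonyl member's.

On going from electronic energy to free energy the reaction energy of the methoxycarbonyl member shifts by +19.4 kcal/mol, the one of the methyl member by +19.3 kcal/mol; the difference reads -1.1 kcal/mol in electronic energy and -1.2 kcal/mol in free energy and so changes by 0.1 kcal/mol.

Within the class (289 counted pairs from 214 reactions), this change of the kind of energy shifts a reaction energy by 19.2 kcal/mol and the difference within a pair by 0.6 kcal/mol, median sizes; in eight pairs out of ten the difference changes by at most 1.0 kcal/mol; for the 224 pairs that can be ranked in electronic energy, the ranking in free energy is the same in 208, reversed in none and too close to call in 16; this pair is part of that count.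

Given a further pair from this class, the difference in free energy can be put equal to the one in electronic energy, a rule that is off by 1.0 kcal/mol or less eight times out of ten; in 208 of the 224 ranked pairs the lower member stays the same; one reaction energy alone shifts by 19.2 kcal/mol in the median, at least double the 0.6 kcal/mol of a difference; the 1.0 kcal/mol reflects how the differences scatter, not how accurate the harmonic treatment is.

The rule, applied to this pair, misses by 0.1 kcal/mol, within the 1.0 kcal/mol allowed; and the methyl member keeps the lower reaction energy from electronic energy to free energy.

How often such an estimate holds was counted on some computed cases of the class; for further cases it may hold less often.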